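What exactly changes in this step, atom by atom?

Let us go slowly and read the drawing: `C/[N:5]=[C:6](\C1CCC1)[O:2][c:7]1ccccc1>>C[N:5]([C:6](C1CCC1)=[O:2])[c:7]1ccccc1`. As drawn, from left to right, this step is a Chapman rearrangement. The reactant is an imidate, and the groups at its reacting atoms can be read straight off. C6 bears a cyclobutyl group, a four-membered carbon ring, and it is double-bonded to N5 and single-bonded to O2. N5 bears a methyl group. O2 bears a phenyl group through C7, the ring carbon that carries no hydrogen. C7 passes from O2 to N5, within one molecule. C7-O2 breaks and C7-N5 forms. O2 is then bonded to C6 alone, and O2-C6 rises to a double bond. C6-N5 drops to a single bond. The product is an amide, with N5 bonded to three carbons: the methyl carbon, C6 and C7.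

A barrier is counted from the reactant at its lowest located minimum; nothing was optimised in a solvent model: the gas-phase geometries are kept, and the energy in such a model is computed on them as they are; all barriers rest on electronic energies from B3LYP-D3(BJ)/def2-SVP. From the gas phase to a conductor-like polarizable continuum model of toluene this step's barrier goes from 40.3 kcal/mol to 39.3 kcal/mol: the change of medium shifts the barrier by -1.0 kcal/mol. Looking at all 151 counted steps of this class, the same change of medium shifts the barrier by -1.1 kcal/mol in the median, and by -1.9 kcal/mol to -0.6 kcal/mol in eight of ten; this step is one of the counted; it lies within that span. If a further step of this class is in question, to get the barrier in the conductor-like model of toluene, take 1.1 kcal/mol off the one in the gas phase, the margin being 0.8 kcal/mol, the farthest that the span runs from its median; that margin is on the change of medium alone; with 0.8 kcal/mol of margin on 1.1 kcal/mol, eight cases of ten share the sign of the shift, while its size runs from -1.9 kcal/mol to -0.6 kcal/mol. Carried out on this step, the rule gives 40.3 kcal/mol less 1.1 kcal/mol, that is 39.2 kcal/mol, and the calculation in the conductor-like model of toluene has 39.3 kcal/mol, so that 0.1 kcal/mol lies between the two, inside the margin; with nothing taken off the gap would be 1.0 kcal/mol.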